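Look at the groups around the reacting atoms in `O=C(c1cc2c([nH]1)ncc(c2)COc1[c:9]c(ccc1C)N(C(=O)c1ccc(CN2CCN(C)CC2)cc1)C[CH:1]=[CH2:5])OC>>COC(=O)c1cc2cc(cnc2[nH]1)COc1[c:9]2[CH2:5][CH:1]CN(c2ccc1C)C(c1ccc(cc1)CN1CCN(C)CC1)=O`. You can see that C9 is a ring carbon of the benzene ring, carrying the radical and no hydrogen. One of its two ring neighbours bears the ether oxygen, and the other bears the amide nitrogen. Beside the oxygen-bearing carbon stands a carbon with a methyl group. The nitrogen also carries a benzoyl group and the allyl group, whose methylene joins it to C1, and C1 is double-bonded to the terminal carbon C5. The drawing shows a closure of a six-membered ring by an aryl radical at an allyl group.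

Which bonds change? C5-C9 forms, and C5-C1 becomes single. In the product the radical is drawn on C1.

Now ask two things of the transition state. How far apart are C5 and C9 there? The computed structure has a C5-C9 distance of 2.34 Å in the transition state, against a C5-C9 distance of 1.51 Å at the path's product end. And what about the double bond? The calculation finds C5-C1 at 1.32 Å at the reactant end, a C5-C1 distance of 1.34 Å in the transition state and a C5-C1 distance of 1.49 Å at the end of the path.

How high is the barrier, then? For the energies, the measure is gas-phase electronic energy, from the reactant-side minimum. OrbMol v2 (a neural network potential) produced both geometries and energies. The step has a barrier of 4.1 kcal/mol. And where does it finish? The computed step comes with a -41.1 kcal/mol reaction energy from start to end of the path. The path was followed from one starting conformer. The potential aims to copy ωB97M-V/def2-TZVPD.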